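In the nitrile ylide `C[C:3]#[N+:7][CH2-:9]`, a methyl group sits on C3, N7 bears the formal positive charge, and C9 is a methylene end bearing the formal negative charge. In the alkene `COC[CH:1]=[C:5](C)C`, C1 carries one hydrogen and a methoxymethyl group, while C5 carries two methyl groups. The two alkene carbons thus differ in their substituents. The product as drawn is `COC[C@H:1]1[C:3](C)=[N:7][CH2:9][C:5]1(C)C`, a five-membered ring made up of C1, C3, N7, C9 and C5. In that ring, C3 still bears its methyl group, C1 its methoxymethyl group and C5 both of its methyl groups.

As drawn, from left to right, this step is a 1,3-dipolar cycloaddition of a nitrile ylide to an alkene.

Two new bonds form, C3-C1 and C9-C5, while C3-N7 drops from a triple to a double bond and C1-C5 drops to a single bond. The drawing therefore joins the methyl-bearing C3 to the methoxymethyl-bearing C1, and the methylene C9 to the dimethyl-substituted C5. These structures give the connectivity and no energy.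

The saddle point of this step and the minima on both sides were optimised at B3LYP-D3(BJ)/def2-SVP, and each other level discussed here is a single point on those structures. The level is B3LYP-D3(BJ)/def2-SVP in the gas phase, the energies are given in electronic energy and a barrier is counted from the separated molecules, unless something else is named. How high does the saddle point stand above the two separated molecules, and how far does that number differ from level to level for this one saddle point? What does the change of level do, taking ωB97X-D/6-311+G(d,p) and then ωB97X-D/def2-TZVP?

Keeping those structures, with B3LYP-D3(BJ)/def2-SVP as the reference, ωB97X-D/6-311+G(d,p)//B3LYP-D3(BJ)/def2-SVP gives a barrier, counted from the separated molecules, that is 4.1 kcal/mol higher, in electronic energy in the gas phase. On the same structures, with B3LYP-D3(BJ)/def2-SVP as the reference, ωB97X-D/def2-TZVP//B3LYP-D3(BJ)/def2-SVP gives a barrier, counted from the separated molecules, that is 5.5 kcal/mol higher, in electronic energy in the gas phase. What, then, are the barriers themselves, taken in the same order of levels? With the saddle point and the minima on both sides kept as optimised at B3LYP-D3(BJ)/def2-SVP, the barrier in electronic energy above the separated molecules in the gas phase comes to 5.4 kcal/mol at B3LYP-D3(BJ)/def2-SVP, 9.5 kcal/mol at ωB97X-D/6-311+G(d,p) and 10.9 kcal/mol at ωB97X-D/def2-TZVP.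

The other end of the path poses a separate question: what energy lies between the separate ylide and alkene on one side and the relaxed ring on the other, at each of these levels? The calculation gives a reaction energy of -70.2 kcal/mol in electronic energy between the separate, relaxed molecules of the two sides at B3LYP-D3(BJ)/def2-SVP in the gas phase. Next in the same order stands a reaction energy of -77.2 kcal/mol in electronic energy between the separate, relaxed molecules of the two sides at ωB97X-D/6-311+G(d,p)//B3LYP-D3(BJ)/def2-SVP in the gas phase. Last comes a reaction energy of -74.6 kcal/mol in electronic energy between the separate, relaxed molecules of the two sides at ωB97X-D/def2-TZVP//B3LYP-D3(BJ)/def2-SVP in the gas phase.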